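Seeing only the reaction `N#C[c:4]1[cH:5][cH:8]o[cH:1]1.O=C1C=C(Br)C(=O)[CH:3]=[CH:9]1>>N#C[C:4]1=[CH:5][C@@H:8]2O[C@H:1]1[C@H:3]1C(=O)C(Br)=CC(=O)[C@@H:9]21`, the forecaster thought of a furan ring as a four-carbon unit that would be slow to react, since it would have to give up the stabilisation of that ring. As drawn, from left to right, this step is a Diels-Alder reaction. Partner A is `N#C[c:4]1[cH:5][cH:8]o[cH:1]1`, which bears C1, C4, C5 and C8, and partner B is `O=C1[CH:9]=[CH:3]C(=O)C(Br)=C1`, which bears C3 and C9.

In partner A, C1 and C8 are the two ring carbons joined to the oxygen, C4 carries the cyano group and C5 carries a hydrogen. In partner B, C3 and C9 are the two hydrogen-bearing carbons of one carbon-carbon double bond of the six-membered ring; the bromine stands on the other double bond, and two carbonyl groups lie between the double bonds. Reading across the arrow, C8-C9 and C1-C3 form, and a new six-membered ring closes through C1, C4, C5, C8, C9 and C3. C5-C4 rises to a double bond, C8-C5 drops to a single bond, C4-C1 drops to a single bond, and C9-C3 drops to a single bond. The oxygen of partner A ends up as a bridge between C1 and C8, and the cyano group stays on C4. The bromine-bearing double bond and both carbonyl groups pass into the product as drawn.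

The forecaster reasoned that the cyano group on C4 would draw electron density from the ring and slow the step further. It argued that the two carbonyl groups and the bromine would make partner B a strong acceptor, and that this would partly compensate. The forecaster concluded that the barrier would stand above that of a plain furan meeting a simple activated alkene. The forecaster reasoned that the cyano group next to C1 would make C1 the less electron-rich terminus, and that C8 would keep more donor character. It expected C8-C9 to be the shorter forming bond at the transition state, and it expected C1-C3 to be the longer. The forecaster reasoned that the step would release only a mild amount of energy once the ring's stabilisation was lost. The transition state should then lie neither very early nor very late, and the forecaster judged it central.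

The drawing leaves open where the forming bonds stand at the saddle point and how high that point lies. The calculation locates a saddle point with a single imaginary frequency of 516i cm-1. It lies on the exo path, and its reacting atoms form a ring of six atoms. Along the path the bonds change in one stage. The optimised structure has a C8-C9 distance of 2.16 Å at the transition state. The forecast of 2.15 Å for C8-C9 proved 0.01 Å too short, which counts as a hit. The other new bond comes in with a C1-C3 distance of 2.01 Å. The forecast of 2.27 Å for C1-C3 proved 0.26 Å too long. The end of the path brings the product, with a C8-C9 distance of 1.58 Å at the product end of the path and a C1-C3 distance of 1.58 Å. Next comes the imaginary mode itself: C1-C3 makes up 65% of the stretching of the two forming bonds in the imaginary mode, and C8-C9 makes up 35% of the stretching of the two forming bonds in the imaginary mode.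

How high does this saddle point stand? Throughout, unless something else is named, an energy here is an electronic energy at ωB97M-V/def2-TZVP on geometries from B3LYP-D3(BJ)/def2-SVP in the gas phase and a barrier is counted from the separated molecules. Level after level on the same structures (the saddle point and the minima on both sides, from B3LYP-D3(BJ)/def2-SVP), the barrier in electronic energy above the separated molecules in the gas phase reads 14.4 kcal/mol at B3LYP-D3(BJ)/def2-SVP, 13.5 kcal/mol at B3LYP-D3(BJ)/6-31G(d), 18.2 kcal/mol at B3LYP-D3(BJ)/def2-TZVP, 18.3 kcal/mol at M06-2X/def2-TZVP and 17.4 kcal/mol at ωB97M-V/def2-TZVP. The blind forecast of 19.0 kcal/mol for the barrier in electronic energy above the separated molecules at ωB97M-V/def2-TZVP//B3LYP-D3(BJ)/def2-SVP in the gas phase proved 1.6 kcal/mol too high, which counts as a hit. Turning to a continuum medium, going from the gas phase to the SMD (solvation model based on density) continuum model of acetonitrile at B3LYP-D3(BJ)/def2-SVP, in electronic energy, moves the barrier, counted from the separated molecules, by 0.8 kcal/mol: the two values count as about the same. Among the frontier orbitals of the two partners, the gap from the HOMO of partner A to the LUMO of partner B at B3LYP-D3(BJ)/def2-SVP, 3.3 eV, is smaller than the gap from the HOMO of partner B to the LUMO of partner A at B3LYP-D3(BJ)/def2-SVP, 6.6 eV.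

How far have the bonds travelled at the saddle point? Here by bond order is meant the Wiberg bond order in the IAO basis, by charge the IAO charge, at B3LYP-D3(BJ)/def2-SVP. Between the partners, partner A has given up 0.16 e of charge at the transition state, and partner B has taken up 0.16 e of charge at the transition state. Of the bonds being made, the saddle point shows a C8-C9 bond order of 0.41 at the transition state and a C1-C3 bond order of 0.50. Within the ring of partner A stand a C5-C4 bond order of 1.51, a C8-C5 bond order of 1.27 and a C4-C1 bond order of 1.17. The reacting bond of partner B has a C9-C3 bond order of 1.31. C8-C9 has made 44% of its change in bond order, and C1-C3 has made 53% of its change in bond order. The two forming bonds have made 48% of their change in bond order on average. The blind forecast that the transition state would be central holds: the saddle point is central.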